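Before any energy, what do the drawings themselves settle? One starting molecule is `C[C:2](C)=[S+:3][O-:7]`. C2 carries two methyl groups and is doubly bonded to S3; S3 holds the formal positive charge, and O7, bonded to S3, holds the formal negative charge. The other molecule is `C[C:6]#[C:8]c1ccco1`, with a triple bond between C6 and C8, a methyl group on C6 and a furan ring on C8. The chain C2, S3, O7 has two ends, C2 and O7, and the triple bond has two ends, C6 and C8. Two pairings are possible, and the substituents tell the ends of the triple bond apart.

Path 2 is drawn as `C[C:2](C)=[S+:3][O-:7].C[C:6]#[C:8]c1ccco1>>C[C:2]1(C)[S:3][O:7][C:6](C)=[C:8]1c1ccco1`. Here C2-C8 forms and O7-C6 forms: the carbon with the furan ring ends up bonded to C2, and the carbon with the methyl group ends up bonded to O7. Path 1 is drawn as `C[C:2](C)=[S+:3][O-:7].C[C:6]#[C:8]c1ccco1>>C[C:2]1(C)[S:3][O:7][C:8](c2ccco2)=[C:6]1C`. Here C2-C6 forms and O7-C8 forms: the carbon with the methyl group is bonded to C2, and the carbon with the furan ring is bonded to O7. Each product holds a ring of five atoms, C2, S3, O7, C6 and C8. In each, C2-S3 drops to a single bond, and C6 and C8 are joined by a double bond as drawn.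

The drawings stop there, and several things still have to be known. How far have the new bonds come at each transition state? What barrier does each path have? And once those figures stand, what can be said to separate the two transition states? The reacting atoms form a ring of five atoms at both saddle points, and that shared shape answers none of these questions.

Progress needs a measure before it can be discussed: bond orders are Wiberg bond orders in the IAO basis, at B3LYP-D3(BJ)/def2-SVP. Take path 2. In the optimised structure, C2-C8 has covered 29% of the way to its product bond order at the transition state of path 2, and O7-C6 has covered 32% of the way to its product bond order. For the pair, on average the two forming bonds stand at 31% of their change in bond order. The same question goes to path 1. Its saddle point has this answer: C2-C6 has covered 36% of the way to its product bond order at the transition state of path 1, and O7-C8 has covered 26% of the way to its product bond order. For this pair, on average the two forming bonds stand at 31% of their change in bond order.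

Shares of bond order leave the height of each barrier open, and a height means little until its terms are stated. Here they are: what follows is electronic energy at ωB97M-V/def2-TZVP on geometries from B3LYP-D3(BJ)/def2-SVP in the gas phase wherever nothing else is named, with each barrier counted from the separated molecules. Now the two barriers can be set side by side: going from path 1 to path 2 lowers the barrier in electronic energy above the separated molecules at ωB97M-V/def2-TZVP//B3LYP-D3(BJ)/def2-SVP in the gas phase by 2.3 kcal/mol, from 25.1 kcal/mol to 22.8 kcal/mol. On this gap, path 2 is favoured over path 1, of the paths computed.

A careful reader then asks what differs at the two saddle points. Does the overall progress of the bond-making differ? The mean share of their change in bond order that the two forming bonds have made at the transition state of path 1, 31%, and that at the transition state of path 2, 31%, are about the same. Where do the saddle points stand along their paths? The transition state is early in both paths. How evenly do the two new bonds grow in each? The synchronicity at the transition state of path 2, 0.94, is larger than that at the transition state of path 1, 0.84. And within path 2, how do its two new bonds compare? At the transition state of path 2, O7-C6 and C2-C8 are about equally far along.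

The products differ as well, and their energies are still to be seen. The reaction energy in electronic energy between the separate, relaxed molecules of the two sides at ωB97M-V/def2-TZVP//B3LYP-D3(BJ)/def2-SVP in the gas phase on path 1, -45.9 kcal/mol, is higher than that on path 2, -49.4 kcal/mol. One check remains: what do the barriers from the geometry calculation look like beside those already given? The barrier in electronic energy above the separated molecules at B3LYP-D3(BJ)/def2-SVP in the gas phase on path 2, 13.0 kcal/mol, is lower than that on path 1, 14.7 kcal/mol.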